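`CC(=O)[C:7]1=[CH:11][C@H:5]2[C:10](=O)[O:6][C@@H:2]1[C:8](C(F)(F)F)=[CH:3]2`

An acetyl group on C7 and a trifluoromethyl group on C8 stand on the two carbons next to C2 in the step `CC(=O)[C:7]1=[CH:11][C@H:5]2[C:10](=O)[O:6][C@@H:2]1[C:8](C(F)(F)F)=[CH:3]2>>O=[C:10]=[O:6].CC(=O)[c:7]1[cH:2][c:8](C(F)(F)F)[cH:3][cH:5][cH:11]1`.

The step drawn here, read from left to right, is a retro-Diels-Alder loss of carbon dioxide from the bicyclic adduct of a 2-pyrone and an alkyne.

What surrounds the reacting atoms in the reactant? C2 and C5 are the two bridgehead carbons, each bearing one hydrogen. Three two-atom links join them: C7 and C11, C8 and C3, and the lactone link of O6 and C10. C2 carries the ring oxygen O6, and C5 carries the carbonyl carbon C10, which also bears a second, double-bonded oxygen. C11 and C3, the neighbours of C5, each bear one hydrogen and no other group.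

Which bonds break, and what leaves? C5-C10 and C2-O6 break. These two breaks release C10 with both of its oxygens as one molecule, `O=[C:10]=[O:6]`. O6-C10 rises to a double bond, and C10 now bears two double-bonded oxygens and nothing else.

What is new in the carbon ring? The six carbons C2, C7, C11, C5, C3 and C8 make up the other product, `CC(=O)[c:7]1[cH:11][cH:5][cH:3][c:8](C(F)(F)F)[cH:2]1`, a benzene ring. C5-C3, C5-C11, C8-C2 and C2-C7, single as drawn in the reactant, gain double-bond character, and the two carbon-carbon double bonds of the reactant become bonds of that benzene ring. C2 and C5, bridgeheads no longer, are ring carbons with one hydrogen each.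

Electronic energies in the gas phase, barriers from the reactant at its lowest located minimum; both levels on geometries from B3LYP-D3(BJ)/def2-SVP.

From B3LYP/def2-SVP to B3LYP-D3(BJ)/def2-SVP this step's barrier goes from 16.6 kcal/mol to 16.5 kcal/mol: by -0.1 kcal/mol.

Over 357 steps of the class, computed alike, that change has a median of -0.4 kcal/mol; its middle eight tenths run from -0.7 kcal/mol to -0.1 kcal/mol: this step lies at the upper edge of that span.

The barrier at B3LYP-D3(BJ)/def2-SVP of a next step computed alike is estimated by its barrier at B3LYP/def2-SVP with the class's median added, give or take 0.3 kcal/mol: of the steps counted, eight of ten or more bear that out.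

With nothing added this step's barriers at B3LYP/def2-SVP and at B3LYP-D3(BJ)/def2-SVP lie 0.1 kcal/mol apart; the class's median added gives a sum of 16.2 kcal/mol, 0.3 kcal/mol away: within the allowance; here the barrier at B3LYP/def2-SVP taken as it is lies nearer than the sum.

This step is itself among the 357 steps counted.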